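`CC[C:6]#[N+:1][CH2-:3].CCC/[CH:8]=[CH:9]/C`

An ethyl group on C6 and a bare methylene end at C3 flank the nitrogen N1 of the ylide, and a propyl group on C8 and a methyl group on C9 sit on the alkene carbons, in the reaction as drawn: `CC[C:6]#[N+:1][CH2-:3].CCC/[CH:8]=[CH:9]/C>>CCC[C@H:8]1[CH2:3][N:1]=[C:6](CC)[C@@H:9]1C`. As drawn, from left to right, this step is a 1,3-dipolar cycloaddition of a nitrile ylide to an alkene. The ylide carries a formal positive charge on N1 and a formal negative charge on C3, with a triple bond joining C6 to N1. The alkene is drawn as the trans isomer, and each of its two carbons holds one hydrogen. Two bonds form: C6-C9 joins the ethyl-bearing carbon of the ylide to the methyl-bearing carbon of the alkene, and C3-C8 joins the methylene end to the propyl-bearing carbon. C9-C8 drops to a single bond. The product is a neutral five-membered ring, running C3, N1, C6, C9, C8, in which a double bond joins N1 to C6. C3 is now a ring methylene, and C8 and C9 are adjacent stereocentres. Both barriers are electronic energies in the gas phase, counted from the separated molecules, on geometries from B3LYP-D3(BJ)/def2-SVP. 5.8 kcal/mol at B3LYP-D3(BJ)/def2-SVP, 7.6 kcal/mol at B3LYP-D3(BJ)/def2-TZVP: this step's barrier moves by +1.8 kcal/mol between the two. In its class the 250 steps computed alike have a median move of +1.9 kcal/mol; eight of ten moves range from +1.4 kcal/mol to +2.6 kcal/mol: this step lies inside that span. On a next step computed alike the B3LYP-D3(BJ)/def2-SVP barrier and the class's median together estimate the barrier that B3LYP-D3(BJ)/def2-TZVP would give, allowance 0.7 kcal/mol: in eight of ten cases or more a counted step stayed within the allowance. With nothing added this step's barriers at B3LYP-D3(BJ)/def2-SVP and at B3LYP-D3(BJ)/def2-TZVP lie 1.8 kcal/mol apart; once the median is added the distance is 0.1 kcal/mol (the sum: 7.7 kcal/mol): within the allowance. The 250 steps counted do not include this step.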